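`COC[C:4]1=[CH:5][CH:7]=[CH:8][C@@H:1]1[B:3](OC)OC`

Boron B3, carrying two methoxy groups, sits on ring carbon C1, which also holds one hydrogen. The neighbouring ring carbon C4 carries a methoxymethyl group and stands in a double bond to C5. The step as drawn is `COC[C:4]1=[CH:5][CH:7]=[CH:8][C@@H:1]1[B:3](OC)OC>>COC[C@@:4]1([B:3](OC)OC)[CH:5]=[CH:7][CH:8]=[CH:1]1`.

As drawn, from left to right, this step is a [1,5]-sigmatropic shift of a boryl group around a cyclopentadiene ring.

Which bonds change? B3-C4 forms and B3-C1 breaks. C4-C5 drops to a single bond and C7-C8 drops to a single bond, while C1-C8 rises to a double bond and C5-C7 rises to a double bond. In the product C4 holds both the methoxymethyl group and the boron group, and C1 keeps its hydrogen.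

What might one expect from these structures? The forecaster pictured boron bridging C1 and C4 with its vacant p orbital reaching both carbons. The forecaster reasoned that this bridge would make boron a mobile group. The two methoxy groups should donate into that orbital, and that should weaken the bridge and raise the barrier. It judged the shift still reachable.

The forecaster expected the product to lie uphill of the reactant. It reasoned that the product would lose the alkyl substitution on a double bond and would put two groups on one quaternary carbon. The forecaster assumed that the boron-carbon bond would be about equally strong at either position.

How high is the barrier? Unless something else is named, an energy here is an electronic energy at ωB97M-V/def2-TZVP on geometries from B3LYP-D3(BJ)/def2-SVP in the gas phase, and a barrier is counted from the reactant at its lowest located minimum. The calculation gives a 17.5 kcal/mol barrier in electronic energy above the reactant at its lowest located minimum at ωB97M-V/def2-TZVP//B3LYP-D3(BJ)/def2-SVP in the gas phase. As for the height, the blind forecast of 24.0 kcal/mol for the barrier in electronic energy above the reactant at its lowest located minimum at ωB97M-V/def2-TZVP//B3LYP-D3(BJ)/def2-SVP in the gas phase lies 6.5 kcal/mol over the calculated value.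

What becomes of that barrier in other kinds of energy? Zero-point energy brings a 17.1 kcal/mol barrier in electronic energy with zero-point energy above the reactant at its lowest located minimum at ωB97M-V/def2-TZVP//B3LYP-D3(BJ)/def2-SVP in the gas phase. Enthalpy brings a 16.6 kcal/mol barrier in enthalpy above the reactant at its lowest located minimum at ωB97M-V/def2-TZVP//B3LYP-D3(BJ)/def2-SVP in the gas phase. The free energy of activation is the free-energy difference between the saddle point and the reactant it starts from. The harmonic treatment gives an 18.1 kcal/mol barrier in free energy (harmonic, 1 atm) above the reactant at its lowest located minimum at ωB97M-V/def2-TZVP//B3LYP-D3(BJ)/def2-SVP in the gas phase. Its counterpart at the other standard state is an 18.1 kcal/mol barrier in free energy (harmonic, 1 M) above the reactant at its lowest located minimum at ωB97M-V/def2-TZVP//B3LYP-D3(BJ)/def2-SVP in the gas phase. With the low modes treated apart, the result is a 17.8 kcal/mol barrier in free energy (low modes after Grimme, 1 atm) above the reactant at its lowest located minimum at ωB97M-V/def2-TZVP//B3LYP-D3(BJ)/def2-SVP in the gas phase. The same treatment at the other standard state yields a 17.8 kcal/mol barrier in free energy (low modes after Grimme, 1 M) above the reactant at its lowest located minimum at ωB97M-V/def2-TZVP//B3LYP-D3(BJ)/def2-SVP in the gas phase.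

What do other levels make of the same structures? Keeping the structures of the saddle point and of the minima on both sides as B3LYP-D3(BJ)/def2-SVP gave them, the barrier in electronic energy above the reactant at its lowest located minimum in the gas phase is 17.9 kcal/mol at B3LYP-D3(BJ)/def2-SVP, 17.8 kcal/mol at B3LYP-D3(BJ)/6-31G(d), 15.1 kcal/mol at M06-2X/6-31G(d) and 17.5 kcal/mol at ωB97M-V/def2-TZVP. Taken one by one, in electronic energy in the gas phase, the change from B3LYP-D3(BJ)/def2-SVP to B3LYP-D3(BJ)/6-31G(d)//B3LYP-D3(BJ)/def2-SVP moves the barrier, counted from the reactant at its lowest located minimum, by 0.1 kcal/mol, which counts as about the same. Likewise, in electronic energy in the gas phase, the change from B3LYP-D3(BJ)/def2-SVP to M06-2X/6-31G(d)//B3LYP-D3(BJ)/def2-SVP lowers the barrier, counted from the reactant at its lowest located minimum, by 2.8 kcal/mol.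

Where does the step lead? The path ends with a reaction energy of 4.6 kcal/mol in electronic energy between the minima at the two ends of the path at ωB97M-V/def2-TZVP//B3LYP-D3(BJ)/def2-SVP in the gas phase. The same minima show a reaction energy of 4.4 kcal/mol in electronic energy between the minima at the two ends of the path at B3LYP-D3(BJ)/def2-SVP in the gas phase. The two molecules on their own have a reaction energy of 4.9 kcal/mol in electronic energy between the separate, relaxed molecules of the two sides at ωB97M-V/def2-TZVP//B3LYP-D3(BJ)/def2-SVP in the gas phase. The blind forecast of 3.0 kcal/mol for the reaction energy in electronic energy between the separate, relaxed molecules of the two sides at ωB97M-V/def2-TZVP//B3LYP-D3(BJ)/def2-SVP in the gas phase lies 1.9 kcal/mol under the calculated value and counts as a hit.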